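`[H]/N=C(\N)[C:5](N)([C-:7]=[NH2+:9])[NH2:4]`

Two bonds carry this rearrangement: C7-N4 has to form and C5-N4 has to break. The amino group N4 moves from one carbon to its neighbour, and that is the whole job.

The starting material is `[H]/N=C(\N)[C:5](N)([C-:7]=[NH2+:9])[NH2:4]`. C5 is a saturated carbon bearing two amino groups, the amidine carbon and C7. C7 is drawn with a negative charge and a double bond to N9, which carries the positive charge. The product is `[H]/N=C(\N)[C:5](N)=[C:7]([NH2:4])[NH2:9]`. There N4 sits on C7 next to N9, and C5 keeps only one amino group. In the drawings C5-C7 rises to a double bond and C7-N9 drops to a single bond. N4, C5 and C7 are the three atoms that matter, and at the transition state they form a ring of three atoms.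

Several things are open. How high is the climb for such a shift between neighbouring carbons? Where on the path does the top lie? Do the changes come in one go or in separate phases? And where do C7-N4 and C5-N4 stand at given points on the way?

Two conventions are needed for the walk. For the energies, the level is B3LYP-D3(BJ)/def2-SVP in the gas phase and the energies are given in electronic energy, unless something else is named; a barrier is counted from the minimum at the reactant end of the path. For the bonds, bond orders are Wiberg bond orders in the IAO basis and charges are IAO charges.

The overall shape comes ahead of the details: along the path the bonds change in one stage.

Now the walk from the reactant end. The thing to look at is N4, which is still tied to C5 in the drawing while C7 is right beside it. The calculation finds that at 25% of the stretch of the path in which the bonds change the electronic energy at B3LYP-D3(BJ)/def2-SVP in the gas phase is 16.8 kcal/mol above the minimum at the reactant end of the path, with C7-N4 at 1.79 Å (bond order 0.49), C5-N4 at 1.50 Å (0.87).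

What to look at next is each bond's own midpoint. For the new bond, C7-N4 reaches half of its change at 34% of the stretch of the path in which the bonds change. For the old bond, C5-N4 reaches half of its change at 56% of that stretch.

Where is the top? The calculation puts it so: the transition state lies at 64% of that stretch. As for its character, judged by how far the bond changes have come, the transition state is late. The height of the climb comes out as a 34.4 kcal/mol barrier in electronic energy above the minimum at the reactant end of the path at B3LYP-D3(BJ)/def2-SVP in the gas phase. On the same geometries the calculation also gives a 39.5 kcal/mol barrier in electronic energy above the minimum at the reactant end of the path at ωB97M-V/def2-TZVP//B3LYP-D3(BJ)/def2-SVP in the gas phase.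

Beyond the top, the question is where N4 stands once the bond changes are all but over, and what the energy is at that place. The calculation shows that at 99% of the stretch of the path in which the bonds change the electronic energy at B3LYP-D3(BJ)/def2-SVP in the gas phase is 18.5 kcal/mol above the minimum at the reactant end of the path, with C7-N4 at 1.38 Å (bond order 1.17), C5-N4 at 2.29 Å (0.14).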